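`C[C@H:9]1[S:7][CH:2]=[C:1]1c1ccco1>>C/[CH:9]=[C:1](\c1ccco1)[CH:2]=[S:7]`

`CCC(=O)[C:1]1=[CH:2][S:7][C@H:9]1C>>CCC(=O)/[C:1]([CH:2]=[S:7])=[CH:9]\C`

Each of the two reactions drawn here, read from left to right, is a four-electron ring opening of a 2H-thiete.

The single change between the two structures is the group on C1: a 2-furyl group in the 2-furyl member, a propanoyl group in the propanoyl member. The 2-furyl group is a furan ring attached through the carbon next to its oxygen; the propanoyl group is an ethyl ketone attached through its carbonyl carbon. The rest of the two reactants is alike. Each is a four-membered ring of three carbons and one sulfur, in which C2-C1 is a double bond, S7 is bonded to C2 and C9, and C9 bears a methyl group and a hydrogen. In both members S7-C9 breaks and no new bond forms. C2-C1 drops to a single bond, while S7-C2 and C1-C9 each rise to a double bond. The changed group stands on C1, which is bonded to C9, one end of the breaking bond. Each product is an open-chain thioaldehyde: S7 is terminal and doubly bonded to C2, C2 is attached to C1, and C1, still bearing the changed group, is doubly bonded to C9, which retains its methyl group.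

Both levels use one set of geometries, optimised at B3LYP-D3(BJ)/def2-SVP; the barriers are given in electronic energy, in the gas phase; no lower barrier is named where the two lie within 1.0 kcal/mol; the zero of both barriers is the reactant at its lowest located minimum.

At B3LYP/def2-SVP one finds a barrier of 21.7 kcal/mol for the 2-furyl member and of 20.6 kcal/mol for the propanoyl member; between the two lies a gap of 1.1 kcal/mol, the propanoyl member being the lower.

The 2-furyl member comes to a barrier of 21.7 kcal/mol at B3LYP-D3(BJ)/def2-SVP, the propanoyl member to one of 20.3 kcal/mol: the propanoyl member has the lower barrier, by 1.4 kcal/mol.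

Between B3LYP/def2-SVP and B3LYP-D3(BJ)/def2-SVP the two barriers move by 0.0 kcal/mol (the 2-furyl member) and -0.3 kcal/mol (the propanoyl member); the gap between the two, counted as the propanoyl member's barrier less the 2-furyl member's, changes from -1.1 kcal/mol to -1.4 kcal/mol, by 0.3 kcal/mol.

Among 54 counted pairs that 45 reactions of the class form, a single barrier moves by a median of 0.5 kcal/mol, the gap of a pair by a median of 0.2 kcal/mol, signs left aside; eight of ten gaps stay within 0.6 kcal/mol; where the gap is called at B3LYP/def2-SVP, in 38 pairs, the order holds at B3LYP-D3(BJ)/def2-SVP in 37, turns in none and is too close to call in 1; this pair is one of those counted.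

As for a further pair of this class, take the gap at B3LYP/def2-SVP as the estimate of the gap at B3LYP-D3(BJ)/def2-SVP, usually to within 0.6 kcal/mol; a single barrier is another matter: its median move, 0.5 kcal/mol, is at least twice the gap's, 0.2 kcal/mol; the 0.6 kcal/mol comes from the spread of the gaps' moves and says nothing of the error of either level.

This pair's gap moves by 0.3 kcal/mol, within the allowance of 0.6 kcal/mol; the order of the two holds, with the propanoyl member the lower at B3LYP/def2-SVP as at B3LYP-D3(BJ)/def2-SVP.

How often such an estimate holds was counted on some computed cases of the class; for further cases it may hold less often.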